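Take the drawing first, and look at what surrounds the reacting atoms: `C[B:5](C)[CH2:2][C:1](CC#N)=[O:3]>>C[B:5](C)[O:3][C:1](CC#N)=[CH2:2]`. On the left, B5 carries two methyl groups and is bonded to C2, a methylene carbon. C2 is joined to C1, the carbonyl carbon of the ketone, and C1 also bears a cyanomethyl group. O3 is the carbonyl oxygen, and on the left it has no bond to boron. On the right, you find B5 bonded to O3 and a methylene end at C2.

The step drawn here, read from left to right, is a 1,3-shift of boron from carbon to oxygen in an alpha-boryl ketone.

Which bonds must change? B5-O3 forms and B5-C2 breaks. C1-O3 drops to a single bond, and C2-C1 rises to a double bond.

What would you expect from this drawing? The forecaster pictured a cyclic migration through B5, C2, C1 and O3. It reasoned that a lone pair on O3 would reach the empty orbital on B5 while the electrons of B5-C2 passed into the new pi bond. The forecaster argued that the electron-deficient boron and the donating oxygen would make B5-O3 change before B5-C2. It concluded that this lead would give an early transition state. The forecaster judged the height of the barrier from the ring that would have to close and the Lewis-acidic boron. It expected a single smooth stage through one transition state.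

Now to the energies: what follows is electronic energy at B3LYP-D3(BJ)/def2-SVP in the gas phase wherever nothing else is named, with each barrier counted from the minimum at the reactant end of the path. By bond order is meant the Wiberg bond order in the IAO basis.

Keep your eye on B5-O3 and B5-C2: at 26% of the stretch of the path in which the bonds change the electronic energy at B3LYP-D3(BJ)/def2-SVP in the gas phase is 9.1 kcal/mol above the minimum at the reactant end of the path, with B5-O3 at 1.81 Å (bond order 0.45), B5-C2 at 1.69 Å (0.81).

Where does the transition state lie? The transition state comes at 37% of the stretch of the path in which the bonds change. The blind forecast that the transition state would be early does not hold: the two forming and breaking bonds have made 47% of their change in bond order at the transition state, on average: by that measure (under 40% early, over 60% late) it is central; where it lies on the way, in per cent of the stretch, is another measure.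

How high is the climb to it? The calculation gives a barrier in electronic energy above the minimum at the reactant end of the path at ωB97M-V/def2-TZVP//B3LYP-D3(BJ)/def2-SVP in the gas phase that comes to 9.8 kcal/mol. Beside it stands a barrier in electronic energy above the minimum at the reactant end of the path at B3LYP-D3(BJ)/def2-SVP in the gas phase that comes to 11.2 kcal/mol. On the height, the blind forecast of 22.0 kcal/mol for the barrier in electronic energy above the minimum at the reactant end of the path at B3LYP-D3(BJ)/def2-SVP in the gas phase came out 10.8 kcal/mol too high.

And do the two bonds change together or one after the other? The blind forecast that B5-O3 would change before B5-C2 along the path has the numbers leaning in its favour: they put B5-O3 ahead, though not by enough on every measure for a firm call. Bond by bond, B5-O3 is half changed at 33% of the stretch of the path in which the bonds change, and B5-C2 is half changed at 40% of that stretch.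

As for the shape of the whole path, the blind forecast that the path would run in one stage holds: the path has a single stage.

Then come back to B5-O3 and B5-C2: at 76% of the stretch of the path in which the bonds change the electronic energy at B3LYP-D3(BJ)/def2-SVP in the gas phase is 8.4 kcal/mol below the minimum at the reactant end of the path, with B5-O3 at 1.41 Å (bond order 1.00), B5-C2 at 2.68 Å (0.03).

At 76% of that stretch the path is not yet at its end: the energy there lies 11.0 kcal/mol above the minimum at the product end of the path. The step as a whole has a reaction energy of -19.4 kcal/mol in electronic energy between the minima at the two ends of the path at B3LYP-D3(BJ)/def2-SVP in the gas phase.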